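`C#C[C@H]1[N:8](C)[CH2:4]1`

Two bonds are at stake, N8-H4 and C4-H4, in the step `C#C[C@H]1[N:8](C)[CH2:4]1>>C#C[C@H]1[NH+:8](C)[CH-:4]1`. The class of this step gathers steps that start from one molecule, drawn from two public data sets and recomputed alike, in each of which, as here, a hydrogen-nitrogen bond forms and a carbon-hydrogen bond breaks. In the steps of one class the same bonds change and the same ones share an atom; the members have at most 9 non-hydrogen atoms.

What is the starting molecule? It is an aziridine: a three-membered ring of N8, C4 and a third atom, the ring carbon that bears an ethynyl group and one hydrogen. That ring carbon is a stereocentre.

What sits at the reacting atoms? N8 is a tertiary amine nitrogen: it carries a methyl group and is bonded to both ring carbons, with no hydrogen on it and no formal charge. C4 is a methylene carbon with two hydrogens, one of which is H4.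

Where does H4 start and where does it end? It starts on C4, and C4 is bonded directly to N8, so the hydrogen passes between neighbouring ring atoms: in the same step C4-H4 breaks and N8-H4 forms.

What is new in the product? N8 now bears the former H4 beside its methyl group and carries a positive formal charge, while C4, left with one hydrogen, carries a negative formal charge.

Gas phase, electronic energies, barriers from the minimum at the reactant end of the path; the geometries come from B3LYP-D3(BJ)/def2-SVP. Between M06-2X/def2-TZVP and ωB97M-V/def2-TZVP this step's barrier moves by -2.1 kcal/mol: from 70.6 kcal/mol to 68.5 kcal/mol. In its class, 223 steps computed alike, the same change comes to -1.2 kcal/mol in the median and to between -2.5 kcal/mol and 0.0 kcal/mol in eight of ten: this step lies inside that span. Here the allowance outweighs the class's median move, -1.2 kcal/mol; what carries over to a next step computed alike is the barrier at M06-2X/def2-TZVP plus the class's median, with an allowance of 1.3 kcal/mol, as an estimate of the barrier at ωB97M-V/def2-TZVP: the sum lay that near in eight of ten or more of the steps counted. If nothing is added, this step's barrier at M06-2X/def2-TZVP is 2.1 kcal/mol off the one at ωB97M-V/def2-TZVP; once the median is added the distance is 0.9 kcal/mol (the sum: 69.4 kcal/mol): within the allowance. This step is itself among the 223 steps counted.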